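Which bonds have to be made and broken here? You can read them off the labels in `O=[C:3]([N:5]=[N+:2]=[N-:6])[C:7]1(C2CCC2)CC1>>[N:6]#[N:2].O=[C:3]=[N:5][C:7]1(C2CCC2)CC1`. C7-N5 forms, C7-C3 breaks and N5-N2 breaks, so one bond forms and two break. The step drawn here, read from left to right, is a Curtius rearrangement.

Now let us go through the molecules. What stands on the left? It is an acyl azide, `[N-:6]=[N+:2]=[N:5][C:3](=O)[C:7]1(C2CCC2)CC1`. Its carbonyl carbon, C3, is bonded to the oxygen, to N5 and to the ring carbon C7. The azide chain runs from N5 through N2 to N6; N2 carries the formal positive charge and N6 the formal negative charge.

And on the right? You find two molecules. `[N:6]#[N:2]` is dinitrogen, built from N2 and N6. `O=[C:3]=[N:5][C:7]1(C2CCC2)CC1` is an isocyanate, in which C3 is bonded to the oxygen and to N5, and N5 is bonded to C7.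

Follow the atoms and you have the whole account of the step. C7 starts out bonded to C3 and ends up bonded to N5. N5 parts from N2, and N2 leaves with N6 as the nitrogen molecule. C3-N5 rises to a double bond: you see it drawn single in the azide and double in the isocyanate. N2-N6 is drawn double on the left and triple on the right. The carbon-oxygen double bond at C3 is drawn the same on both sides.

What does this step bear at the reacting atoms? Look at C7 above all. It carries no hydrogen. It belongs to a cyclopropane ring, through which it holds two methylene groups, and it also holds a cyclobutyl group. So C7 has four carbon neighbours in the azide, while in the isocyanate it has three carbon neighbours and N5. The cyclopropane ring has three carbons, and the cyclobutyl ring has four. You will find both rings drawn unchanged on the two sides of the arrow. C3 bears the carbonyl oxygen, and N5 bears only the rest of the azide chain.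

The calculation followed the path from the saddle point down to both ends. So where on that path does the saddle point of this step lie, and where does it stand among its like?

How far a bond has come means the share that it has made of its change in Wiberg bond order between the path's two ends; energies are electronic, at B3LYP-D3(BJ)/def2-SVP, in the gas phase, counted from the minimum at the reactant end of the path. The step has a barrier of 39.1 kcal/mol and a reaction energy of -44.3 kcal/mol. The saddle point has C7-N5 at 2.17 Å (bond order 0.16), C7-C3 at 1.57 Å (bond order 0.78) and N5-N2 at 1.78 Å (bond order 0.50). On the mean the three forming and breaking bonds have come 34% of their way at the saddle point; the 165 steps of its class computed alike show a median of 35%, eight of ten between 33% and 36%: this step lies at the lower edge of that span, within a point of its end. Halved at the median of their reaction energies, -47.7 kcal/mol, these steps show a median of 35% at the saddle points of the more downhill half and of 35% in the other half: within a point of each other: in this class the two halves do not part; this step is of the less downhill half. From class to class: of the 87 classes computed alike, the third whose median reaction energies are the most downhill (-107.9 kcal/mol to -31.5 kcal/mol) has its classes' saddle points at a median of 27%, the middle third 39%, the third at the uphill end (-9.5 kcal/mol to +39.7 kcal/mol) 51%; this step's class, at -47.7 kcal/mol, is of the first third; for related steps textbooks know this direction, the more downhill the earlier the saddle point, as the Hammond postulate. On a next step of this step's class allow for 2 points to either side of the class's median: eight of ten or more of its steps lie within that. On the same geometries the more reliable ωB97M-V/def2-TZVP gives this step a barrier of 31.1 kcal/mol and a reaction energy of -52.3 kcal/mol. At ωB97M-V/def2-TZVP the median reaction energy for this step's class would be about -56 kcal/mol in place of -47.7 kcal/mol.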